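Take the step `CC[N+:2](=[CH2:8])[O-:9].FC(F)(F)[N:5]=[CH2:1]>>CC[N:2]1[CH2:8][N:5](C(F)(F)F)[CH2:1][O:9]1` and read what is drawn on the reacting atoms. On the left you have `CC[N+:2](=[CH2:8])[O-:9]`: N2 carries an ethyl group, a double bond to C8 and a formal positive charge, and its neighbour O9 carries a formal negative charge. C8 is a methylene end, with two hydrogens and no other group. Beside it stands `FC(F)(F)[N:5]=[CH2:1]`, where N5 bears the trifluoromethyl group and a double bond to C1, another methylene end.

The step drawn here, read from left to right, is a 1,3-dipolar cycloaddition of a nitrone to an imine.

What does the right side hold? One molecule, `CC[N:2]1[CH2:8][N:5](C(F)(F)F)[CH2:1][O:9]1`, a saturated ring of five atoms. Which bonds are new? Two bonds form, C8-N5 and O9-C1. And which are gone? No pair of atoms comes apart as drawn: C8-N2 drops to a single bond, and N5-C1 drops to a single bond. The formal charges on N2 and O9 are gone too, and the product is drawn neutral. In the ring, C8 links N2 to N5, C1 links N5 to O9, and O9 is bonded to N2.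

Electronic energies in the gas phase are used throughout; both levels are run on one set of geometries, from B3LYP-D3(BJ)/def2-SVP; each reaction energy is taken between the separate, relaxed molecules of the two sides. This step's reaction energy is -23.0 kcal/mol at B3LYP/def2-SVP and -29.0 kcal/mol at B3LYP-D3(BJ)/def2-SVP: a shift of -6.0 kcal/mol. Over 73 counted steps of this class, the shift has its median at -7.5 kcal/mol; -8.5 kcal/mol to -6.2 kcal/mol holds eight of ten; this step is among those counted and lies over that span. With a further step of this class in hand, the class's rule gives that step's reaction energy at B3LYP-D3(BJ)/def2-SVP as the one at B3LYP/def2-SVP less 7.5 kcal/mol, with a margin of 1.3 kcal/mol, that span's farthest reach from its median; the margin is on the shift between the two levels alone, not on how accurate either level is. On this step: -23.0 kcal/mol less 7.5 kcal/mol gives -30.5 kcal/mol, where B3LYP-D3(BJ)/def2-SVP gives -29.0 kcal/mol; the two values lie 1.5 kcal/mol apart, outside the margin.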